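Look at what the forecaster had in front of it: the drawn structures, the list of bonds that change, the level and the medium. It had no number of the calculation: no energy, no distance, no bond order. Here is the step as it was handed over: `C[C@@H]1[C@@H](C)[C@H:4]2[CH:6]=[N:1][C@:8]1(C)[N:5]=[N:3]2>>C[C@@H]1[C@@H](C)[CH:4]=[CH:6][N:1]=[C:8]1C.[N:3]#[N:5]`.

As drawn, from left to right, this step is a retro-Diels-Alder loss of dinitrogen from the bicyclic adduct of an azine and an alkene.

What can you read off the drawing? The reactant is bicyclic. Its six-membered ring runs through C4, C6, N1, C8 and two carbons that each carry a methyl group. N3 and N5 are doubly bonded to each other, and they bridge C4 and C8. C8 carries a methyl group of its own and is bonded to N1. C4 carries a hydrogen and is bonded to C6, and C6 and N1 share a double bond. Two bonds break, C8-N5 and N3-C4, and dinitrogen leaves. The six-membered ring stays. In that ring C8-N1 rises to a double bond, C4-C6 rises to a double bond, and C6-N1 drops to a single bond, while in the departing bridge N3-N5 rises to a triple bond.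

How would somebody reason from there? The forecaster reasoned that loss of dinitrogen should be strongly downhill. It concluded that the transition state should therefore sit early, with both carbon-nitrogen bonds stretched and still far from severed.

Which of the two bonds should stretch further? The forecaster argued that partial radical or cationic character at C8 would be stabilised by the methyl group and, probably mistakenly, by the lone pair on N1, which in fact lies in the plane of the imine, poorly aligned with the breaking bond. It expected less help at C4 from the neighbouring C6. The forecaster concluded that C8-N5 should be the longer of the two at the transition state.

And the barrier? The forecaster reasoned that two carbon-nitrogen bonds must be cleaved and that this cost would be only partly compensated at the transition state. It expected the gain in conjugation and the bridged framework of the reactant to lower that cost somewhat.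

Now to the calculation. The saddle point of this step has a single imaginary frequency of 494i cm-1. What happens at the methyl-bearing carbon? The optimised structures have a C8-N5 distance of 1.52 Å at the reactant end of the path and a C8-N5 distance of 1.81 Å at the transition state.

The forecast of 2.15 Å for C8-N5 was 0.34 Å too long.

Turn to the other carbon, where the calculation has an N3-C4 distance of 1.51 Å at the reactant end of the path and an N3-C4 distance of 1.84 Å at the transition state.

The forecast of 1.95 Å for N3-C4 was 0.11 Å too long, which counts as a hit.

Set side by side, C8-N5 at the transition state, 1.81 Å, and N3-C4, 1.84 Å, are about the same.

Distances are one measure, and bond orders are another. For those, bond orders are Wiberg bond orders in the IAO basis and charges are IAO charges. How far have the bonds come? The two breaking bonds show a bond order of 0.56 for C8-N5 at the transition state and a bond order of 0.57 for N3-C4. The bridge shows a bond order of 2.33 for N5-N3. Around the ring, the calculation has a bond order of 1.25 for C8-N1, a bond order of 1.24 for C4-C6 and a bond order of 1.58 for C6-N1. On average the two breaking bonds stand at 39% of their change in bond order.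

The blind forecast that the transition state would be early holds: the transition state is early.

Along the path N3-C4 and C8-N5 change together, with a synchronicity of 0.99 at the transition state.

That leaves the energies. Barriers are counted from the minimum at the reactant end of the path; unless something else is named they are given in free energy (low modes after Grimme, 1 M), in the gas phase, at B3LYP-D3(BJ)/def2-SVP. How do the two ends of the path compare? The calculation has a reaction energy of -39.6 kcal/mol in free energy (low modes after Grimme, 1 M) between the minima at the two ends of the path at B3LYP-D3(BJ)/def2-SVP in the gas phase.

How high is the climb between them? A second functional gives a barrier of 8.6 kcal/mol in free energy (low modes after Grimme, 1 M) above the minimum at the reactant end of the path at PBE0-D3(BJ)/def2-SVP//B3LYP-D3(BJ)/def2-SVP in the gas phase. A third gives a barrier of 8.9 kcal/mol in free energy (low modes after Grimme, 1 M) above the minimum at the reactant end of the path at ωB97X-D/6-311+G(d,p)//B3LYP-D3(BJ)/def2-SVP in the gas phase. With another basis set, that third functional gives a barrier of 8.7 kcal/mol in free energy (low modes after Grimme, 1 M) above the minimum at the reactant end of the path at ωB97X-D/def2-TZVP//B3LYP-D3(BJ)/def2-SVP in the gas phase. Back with the functional of the geometries, the calculation arrives at a barrier of 5.1 kcal/mol in free energy (low modes after Grimme, 1 M) above the minimum at the reactant end of the path at B3LYP-D3(BJ)/def2-SVP in the gas phase.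

The blind forecast of 27.0 kcal/mol for the barrier in free energy (low modes after Grimme, 1 M) above the minimum at the reactant end of the path at B3LYP-D3(BJ)/def2-SVP in the gas phase was 21.9 kcal/mol too high.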